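`FC(F)(F)/[CH:1]=[CH:3]/[CH:9]=[CH2:7].NC(=O)[CH:8]=[CH2:5]>>NC(=O)[C@H:8]1[C@H:1](C(F)(F)F)[CH:3]=[CH:9][CH2:7][CH2:5]1`

`C/[CH:1]=[CH:3]/[CH:9]=[CH2:7].NC(=O)[CH:8]=[CH2:5]>>C[C@@H:1]1[CH:3]=[CH:9][CH2:7][CH2:5][C@H:8]1C(N)=O`

Each of the two reactions drawn here, read from left to right, is a Diels-Alder reaction.

The trifluoromethyl member and the methyl member use the same partner, acrylamide: an alkene with a carbamoyl group on C8 and an unsubstituted methylene end at C5. Both also use a four-carbon diene chain running C1, C3, C9, C7, with a methylene end at C7. In each reaction two bonds form: C7-C5 joins the two methylene ends, and C1-C8 joins the two substituted ends. No bond breaks as drawn. C3-C1, C7-C9 and C5-C8 each drop to a single bond, and C9-C3 rises to a double bond.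

The one change between the reactions sits on C1. The trifluoromethyl member carries a trifluoromethyl group there, and the methyl member carries a methyl group. C1 takes on a new bond, so the changed group stands directly on a reacting atom. Each product is a cyclohexene, a six-membered ring running C8, C1, C3, C9, C7, C5, with its double bond at C9-C3. On that ring, the carbamoyl group on C8 and the changed group on C1 stand on neighbouring carbons.

The numbers compared are electronic energies in the gas phase; a gap is called only where it is larger than 1.0 kcal/mol; the energies at both levels rest on the geometries optimised at B3LYP-D3(BJ)/def2-SVP; the zero of both barriers is the separated molecules.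

At B3LYP-D3(BJ)/def2-SVP the calculation gives 8.3 kcal/mol for the trifluoromethyl member and 9.4 kcal/mol for the methyl member: the two lie 1.1 kcal/mol apart, and the trifluoromethyl member has the lower barrier.

The trifluoromethyl member's barrier stands at 14.2 kcal/mol and the methyl member's at 13.7 kcal/mol at B3LYP-D3(BJ)/def2-TZVP: the two lie 0.5 kcal/mol apart, too close to call.

The trifluoromethyl member's barrier moves by +5.9 kcal/mol from B3LYP-D3(BJ)/def2-SVP to B3LYP-D3(BJ)/def2-TZVP, the methyl member's by +4.3 kcal/mol; with its sign, as the methyl member's barrier less the trifluoromethyl member's, the gap reads +1.1 kcal/mol and then -0.5 kcal/mol: a move of 1.6 kcal/mol.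

Across 3,505 counted pairs of 3,749 reactions in this class, by size, the median move is 4.1 kcal/mol for a barrier and 0.3 kcal/mol for a gap, and eight gaps of ten move by 0.7 kcal/mol or less; the order that is called at B3LYP-D3(BJ)/def2-SVP, in 2,051 pairs, stands at B3LYP-D3(BJ)/def2-TZVP in 1,809, is turned round in 2 and is too close to call in 240; the count holds this pair too.

If a further pair of this class is in question, carry the gap over from B3LYP-D3(BJ)/def2-SVP to B3LYP-D3(BJ)/def2-TZVP unchanged and allow 0.7 kcal/mol, which covers eight cases of ten; a barrier by itself moves by 4.1 kcal/mol in the median, at least twice as far as a gap (0.3 kcal/mol); these numbers are on the change of level alone, not on how true either level is.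

Here the gap moves by 1.6 kcal/mol and so lies beyond the 0.7 kcal/mol that eight of ten keep; and the order that is called at B3LYP-D3(BJ)/def2-SVP cannot be called at B3LYP-D3(BJ)/def2-TZVP.

How often such an estimate holds was counted on some computed cases of the class; for further cases it may hold less often.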